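Bonds to track in `O=C(c1ccco1)[N:6]1[CH:7]=[CH:4][CH2:3]1>>O=C(c1ccco1)/[N:6]=[CH:7]/[CH:4]=[CH2:3]`: N6-C3 breaks, and no new bond forms.

As drawn, from left to right, this step is a ring opening of N-acyl-2-azetines to N-acyl-1-azadienes.

Reading the drawing: N6, C7, C4 and C3 make a four-membered ring, and N6 carries the acyl group with the furan ring on it. C3 is the methylene carbon of the ring, and C7-C4 is its double bond. With N6-C3 gone, the ring is open and the four atoms stand as a chain, with C3 as the methylene end. The double bonds shift as well: N6-C7 rises to a double bond, C4-C3 rises to a double bond, and C7-C4 drops to a single bond. The carbonyl group and the furan ring look the same on both sides of the arrow.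

The saddle point and the minima on both sides were optimised at B3LYP-D3(BJ)/def2-SVP in gas phase. Every other level in these notes is a single point on those structures. Open questions for later me: how high is the barrier to opening this ring? What does each of the other levels give for it? How far does each of them stand from the level of the structures?

Convention for these notes: energies are given in electronic energy at B3LYP-D3(BJ)/def2-SVP in the gas phase and a barrier is counted from the reactant at its lowest located minimum, unless something else is named. The starting figure for the ring opening is a 33.2 kcal/mol barrier in electronic energy above the reactant at its lowest located minimum at B3LYP-D3(BJ)/def2-SVP in the gas phase.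

Single points come next, one level at a time. First up is a 30.6 kcal/mol barrier in electronic energy above the reactant at its lowest located minimum at B3LYP-D3(BJ)/def2-TZVP//B3LYP-D3(BJ)/def2-SVP in the gas phase. The second single point brings a 35.1 kcal/mol barrier in electronic energy above the reactant at its lowest located minimum at ωB97M-V/def2-TZVP//B3LYP-D3(BJ)/def2-SVP in the gas phase. The third comes to a 36.6 kcal/mol barrier in electronic energy above the reactant at its lowest located minimum at ωB97X-D/def2-TZVP//B3LYP-D3(BJ)/def2-SVP in the gas phase.

Now the product end of the step, the open chain against the closed ring. The optimised structures themselves give a reaction energy that comes to -12.8 kcal/mol in electronic energy between the reactant and the product, each at its lowest located minimum at B3LYP-D3(BJ)/def2-SVP in the gas phase. The first single point has a reaction energy that comes to -16.4 kcal/mol in electronic energy between the reactant and the product, each at its lowest located minimum at B3LYP-D3(BJ)/def2-TZVP//B3LYP-D3(BJ)/def2-SVP in the gas phase. The second has a reaction energy that comes to -12.3 kcal/mol in electronic energy between the reactant and the product, each at its lowest located minimum at ωB97M-V/def2-TZVP//B3LYP-D3(BJ)/def2-SVP in the gas phase. The third has a reaction energy that comes to -11.1 kcal/mol in electronic energy between the reactant and the product, each at its lowest located minimum at ωB97X-D/def2-TZVP//B3LYP-D3(BJ)/def2-SVP in the gas phase.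

Back to the barrier for the shifts, level by level, in the same order.

Set against B3LYP-D3(BJ)/def2-SVP, B3LYP-D3(BJ)/def2-TZVP//B3LYP-D3(BJ)/def2-SVP lowers the barrier, counted from the reactant at its lowest located minimum, by 2.6 kcal/mol; both barriers are in electronic energy in the gas phase.

Next, set against B3LYP-D3(BJ)/def2-SVP, ωB97M-V/def2-TZVP//B3LYP-D3(BJ)/def2-SVP raises the barrier, counted from the reactant at its lowest located minimum, by 1.9 kcal/mol; both barriers are in electronic energy in the gas phase.

Finally, set against B3LYP-D3(BJ)/def2-SVP, ωB97X-D/def2-TZVP//B3LYP-D3(BJ)/def2-SVP raises the barrier, counted from the reactant at its lowest located minimum, by 3.4 kcal/mol; both barriers are in electronic energy in the gas phase.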